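`C/[CH:6]=[CH:1]/[N-:8][N+:9]#[C:3]c1ccc(Br)cc1`

At the reactant end of the path the molecule is an open chain and holds one ring, the aromatic one at its far end. A methyl group stands on C6. C6 is doubly bonded to C1, and C1 carries N8, which bears a formal negative charge. N8 is bonded to N9, which bears a formal positive charge, and N9 is triply bonded to C3. C3 carries a benzene ring with a bromine atom para to the chain. The reaction as drawn is `C/[CH:6]=[CH:1]/[N-:8][N+:9]#[C:3]c1ccc(Br)cc1>>C[C@H:6]1[CH:1]=[N:8][N:9]=[C:3]1c1ccc(Br)cc1`. The step drawn here, read from left to right, is a 1,5-electrocyclisation of an N-vinyl nitrile imine.

Reading the two sides against each other gives the bonds in play. C3-C6 forms, and it is the one new bond in the drawing. It joins C6 and C3, with C1, N8 and N9 lying between them. C1-C6 drops to a single bond. N8-C1 rises to a double bond. C3-N9 is drawn triple on the left and double on the right. The formal charges on N8 and N9 are gone on the right. The product holds a new five-membered ring with two adjacent nitrogen atoms, and a methyl group stands on its one saturated carbon.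

Two conventions come in here. For the energies, unless something else is named, an energy here is an electronic energy at B3LYP-D3(BJ)/def2-SVP in the gas phase and a barrier is counted from the minimum at the reactant end of the path. For the bonds, the bond orders are of Wiberg's kind, in the IAO basis. The path runs in one stage. The distance to watch is C3-C6, the gap that has to close. How far apart are C3 and C6 near the start of the stretch in which the bonds change, and where does the energy stand there? At 1% of the stretch of the path in which the bonds change, the electronic energy at B3LYP-D3(BJ)/def2-SVP in the gas phase is 12.6 kcal/mol above the minimum at the reactant end of the path, with C3-C6 at 2.76 Å (bond order 0.12).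

The energy maximum is the next thing to locate. Where does the transition state lie, and how do C3 and C6 stand there? The transition state lies at 34% of the stretch of the path in which the bonds change; at 34% of the stretch of the path in which the bonds change, the electronic energy at B3LYP-D3(BJ)/def2-SVP in the gas phase is 17.1 kcal/mol above the minimum at the reactant end of the path, with C3-C6 at 2.41 Å (bond order 0.32).

How high is the barrier at this saddle point? The calculation finds a barrier that comes to 17.1 kcal/mol above the minimum at the reactant end of the path, in electronic energy at B3LYP-D3(BJ)/def2-SVP in the gas phase. Beside it stands a barrier that comes to 12.5 kcal/mol above the minimum at the reactant end of the path, in electronic energy at ωB97M-V/def2-TZVP//B3LYP-D3(BJ)/def2-SVP in the gas phase.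

How far has the bond change come at this transition state? Judged by how far the bond change has come at the transition state, 27% (under 40% early, over 60% late), the transition state is early; the per cent of the stretch says where it lies on the way, which is another measure.

At 34% of the stretch of the path in which the bonds change, the path is not yet at its end: the energy there lies 53.7 kcal/mol above the minimum at the product end of the path. The step has a reaction energy that comes to -36.6 kcal/mol between the minima at the two ends of the path, in electronic energy at B3LYP-D3(BJ)/def2-SVP in the gas phase. With the geometries unchanged, a better level, ωB97M-V/def2-TZVP, gives this step a reaction energy of -49.8 kcal/mol.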